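At the reactant end of the path, before any bond has started to change, there are two separate molecules, `[Cl:6][C:5][Cl:7]` and `CC(C)(c1ccccc1)[C:4]#[CH:1]`. The reaction as drawn is `[Cl:6][C:5][Cl:7].CC(C)(c1ccccc1)[C:4]#[CH:1]>>CC(C)(c1ccccc1)[C:4]1=[CH:1][C@:5]1([Cl:6])[Cl:7]`. The step drawn here, read from left to right, is an addition of a singlet carbene to an alkyne (a cyclopropene forms).

What is the first molecule? It is dichlorocarbene, a single carbon atom with two chlorine atoms on it. That carbon is C5, the chlorines are Cl6 and Cl7, and C5 is bonded to these two atoms and to nothing else. As drawn, it carries no formal charge.

What is the second molecule? It is a terminal alkyne, with C1 and C4 joined by a triple bond. C1 is the end of the chain and bears one hydrogen. C4 bears a quaternary carbon, and that carbon holds two methyl groups and a phenyl ring. The methyl groups and the phenyl ring therefore stand next to C4 and one atom away from it, while C1 has only its hydrogen. The two ends of the triple bond are thus unlike as drawn.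

Which bonds must change? Two bonds form, C5-C1 and C5-C4, and both start from the same carbon, C5. Each alkyne carbon gains C5 as a neighbour, so C1, C4 and C5 close a three-membered ring. C1-C4 is drawn as a triple bond in the alkyne and as a double bond in the product. Nothing leaves: the product holds every atom of both molecules.

What does the product look like at the reacting atoms? It is a cyclopropene. C1 and C4 are the two doubly bonded ring carbons, and C5 is the third ring atom. C1 still bears its hydrogen, and C4 still bears the quaternary carbon with its two methyl groups and its phenyl ring. C5 now has four neighbours: C1, C4, Cl6 and Cl7. Both chlorine atoms stand on this one ring carbon, and each carbon-chlorine bond is drawn single at both ends of the step. The phenyl ring and the methyl groups are drawn alike on both sides of the arrow.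

Energies are electronic, at B3LYP-D3(BJ)/def2-SVP in the gas phase, counted from the complex of the two partners; how far a bond has come means the share made of its change in Wiberg bond order between the path's two ends. 3.4 kcal/mol is the barrier, -67.8 kcal/mol the reaction energy. The saddle point has C5-C1 at 2.61 Å (bond order 0.25) and C5-C4 at 2.17 Å (bond order 0.27).

On the mean the two forming bonds have come 25% of their way at the saddle point; the 83 steps of its class computed alike show a median of 25%, eight of ten between 19% and 36%: this step lies inside that span. These steps split at their median reaction energy, -66.5 kcal/mol: the more downhill half has its saddle points at a median of 25%, the other half at 28%: in this class the bonds have come less far at the saddle points of the more downhill steps; this step is of the more downhill half. Beside two other classes computed alike, from the most downhill on, each with its median reaction energy and the median of how far the bonds have come at its saddle points: this step's own class, 83 steps: -66.5 kcal/mol, 25%; 68 steps of the kind a [2+2] cycloaddition of two ketenes to a cyclobutane-1,3-dione: -27.8 kcal/mol, 39%; 528 steps of the kind a [1,5]-sigmatropic hydrogen shift: -3.2 kcal/mol, 49%. In this step's class the bonds have come within 11 points of the class's median in eight of ten or more of the steps: so much to allow for on a next step of the class; less far the more downhill that next step is.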